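`CC(=O)Oc1cccc([C:3]#[N+:1][S-:2])c1.Br[C:6]#[CH:7]`

Question: which bonds have to be made and which have to change, among C3-C7, S2-C6, C3-N1 and C7-C6, in the reaction `CC(=O)Oc1cccc([C:3]#[N+:1][S-:2])c1.Br[C:6]#[CH:7]>>CC(=O)Oc1cccc(-[c:3]2[n:1][s:2][c:6](Br)[cH:7]2)c1`?

As drawn, from left to right, this step is a 1,3-dipolar cycloaddition of a nitrile sulfide to an alkyne.

Two bonds have to be made, C3-C7 and S2-C6, and neither exists on the left of the arrow. Each of them joins an end of one molecule to an end of the other. The nitrile sulfide `CC(=O)Oc1cccc([C:3]#[N+:1][S-:2])c1` holds its reacting atoms in a chain of three: C3 is triple-bonded to N1, and N1 is joined to S2. The drawing puts a formal positive charge on N1 and a formal negative charge on S2. C3 bears a benzene ring, and that ring carries an acetoxy group meta to C3. The alkyne `[CH:7]#[C:6]Br` is bromoacetylene, with the bromine on C6, the hydrogen on C7 and a triple bond between these two carbons.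

As drawn, the new bonds pair C3 with the hydrogen-bearing carbon C7 and S2 with the bromine-bearing carbon C6. Two further bonds change in order and stay in place: C3-N1 and C7-C6 are each triple on the left and each a ring bond on the right. No bond of the drawing is cut, and no bond of the ester group stands among those that change.

The product `CC(=O)Oc1cccc(-[c:3]2[cH:7][c:6](Br)[s:2][n:1]2)c1` holds one new ring, a five-membered isothiazole. Its ring runs through C3, N1, S2, C6 and C7, and the formal charges of the drawing are gone. In this ring C3 bears the acetoxy-substituted benzene ring, C6 bears the bromine and C7 bears the hydrogen.

B3LYP-D3(BJ)/def2-SVP, gas phase, for energies, geometries and harmonic frequencies alike; in this class two molecules meet at the saddle point, and both barriers count from the separated molecules.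

Zero-point energy is what a molecule's vibrations keep at absolute zero; a barrier takes in its change from starting point to saddle point.

A correction of +0.4 kcal/mol leads from 7.0 kcal/mol in electronic energy to 7.4 kcal/mol with zero-point energy.

337 reactions counted for the class: a median correction of +0.5 kcal/mol, four in five between +0.3 kcal/mol and +0.8 kcal/mol.

For a further reaction of the class: its electronic barrier plus 0.5 kcal/mol, margin 0.3 kcal/mol: enough in at least four of five counted reactions.

For this reaction the sum is 7.5 kcal/mol, the computed barrier 7.4 kcal/mol: a gap of 0.1 kcal/mol, inside the margin.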